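What sits at the reacting atoms? The step as drawn is `CC1(c2c(F)c(F)c(F)c(F)c2F)C[C:3](=[O+:2][O-:5])C1>>CC1(c2c(F)c(F)c(F)c(F)c2F)C[C:3]2(C1)[O:2][O:5]2`. C3 carries two methylene groups and a double bond to O2, and O5 is bonded to O2 alone. O2 bears a formal positive charge and O5 a formal negative charge.

The step drawn here, read from left to right, is a closure of a carbonyl oxide to a dioxirane.

What is the rest of the reactant? It is built on a four-membered carbon ring. C3 stands between the two methylene groups, and the fourth ring member, across the ring from C3, is a carbon bonded to both of those methylene groups. That carbon also carries a methyl group and a pentafluorophenyl group, a benzene ring with fluorine on all five of its free positions.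

Which bonds are new on the product side, and which are gone? C3-O5 forms, joining the negatively charged end of the chain to the carbon. C3-O2 drops to a single bond, and this double bond is what is gone. The formal charges on O2 and O5 are absent from the product as drawn.

What is the product? It is a neutral molecule with three rings. The new ring has three members, one carbon and two oxygens. C3 is the atom that this ring shares with the carbon ring, and it carries four single bonds: two to the methylene groups, one to O2 and one to O5.

By reaction energy is meant the difference between the reactant and the product, each at its lowest located minimum; one set of geometries, optimised at B3LYP-D3(BJ)/def2-SVP, serves both levels; all energies are electronic energies in the gas phase. The reaction energy of this step is -28.0 kcal/mol at M06-2X/def2-TZVP, -26.8 kcal/mol at ωB97M-V/def2-TZVP, a shift of +1.2 kcal/mol. For this class (32 counted steps), the shift has its median at +1.3 kcal/mol; +1.0 kcal/mol to +1.4 kcal/mol holds eight of ten; this step, one of those counted, lies inside that span. On a further step of the class, add 1.3 kcal/mol to its reaction energy at M06-2X/def2-TZVP to estimate the one at ωB97M-V/def2-TZVP, with a margin of 0.3 kcal/mol, as far as that span reaches from the median; it is the shift's spread that the margin measures: how near either level comes to the true value is another matter. On this step: -28.0 kcal/mol plus 1.3 kcal/mol gives -26.7 kcal/mol; the calculation at ωB97M-V/def2-TZVP has -26.8 kcal/mol; the difference, 0.1 kcal/mol, is inside the margin; without the median shift the two values lie 1.2 kcal/mol apart.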